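Read the groups off the drawing, those on and next to the reacting atoms: `CC(=O)[C:3](C)=[N+:1]=[N-:5].N#CC[N:2]=[CH2:6]>>CC(=O)[C@@:3]1(C)[N:1]=[N:5][N:2](CC#N)[CH2:6]1`. As drawn, from left to right, this step is a 1,3-dipolar cycloaddition of a diazo compound to an imine.

What do you find on the diazo side? The carbon end of the diazo unit is C3, and it carries a methyl group and an acetyl group, with the carbonyl carbon of the acetyl group bonded directly to C3. C3 is double-bonded to N1, the central nitrogen, which bears the formal plus charge. N1 is double-bonded in turn to N5, the terminal nitrogen, which bears the formal minus charge.

And the imine? Its carbon, C6, is a methylene end with two hydrogens and no further group. Its nitrogen, N2, carries a cyanomethyl group, a methylene that links N2 to the cyano group.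

Which bonds change? Two new bonds form: C3-C6 joins the two carbons, and N5-N2 joins the two nitrogens. C3-N1 drops to a single bond, and C6-N2 drops to a single bond. N1-N5 is drawn double in the diazo compound and double in the product. At the saddle point, C3, N1, N5, N2 and C6 make up a ring of five atoms.

What is new in the product? It has a five-membered ring of two carbons and three nitrogens, and it carries no formal charges. C3 now bears the methyl group, the acetyl group, N1 and C6, while N2 bears the cyanomethyl group, N5 and C6.

The geometries come from B3LYP-D3(BJ)/def2-SVP; the barriers, electronic energies in the gas phase, count from the separated molecules. From B3LYP/def2-SVP to B3LYP-D3(BJ)/def2-SVP this step's barrier goes from 22.5 kcal/mol to 13.6 kcal/mol: by -8.9 kcal/mol. Over 46 steps of the class, computed alike, that change has a median of -8.5 kcal/mol; its middle eight tenths run from -10.2 kcal/mol to -6.5 kcal/mol: this step lies inside that span. The barrier at B3LYP/def2-SVP with the class's median added came within 2.0 kcal/mol of the barrier at B3LYP-D3(BJ)/def2-SVP in eight of ten or more of these steps: allow for as much on a next step of the class. On this step itself 22.5 kcal/mol with the median added gives 14.0 kcal/mol, 0.4 kcal/mol from the 13.6 kcal/mol at B3LYP-D3(BJ)/def2-SVP: within that allowance; without the median added the miss is 8.9 kcal/mol; this step is itself among the 46 steps counted.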